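`C/[N:3]=[N+:7](\C)[N-:4]C.C[C:5]#[C:2]C`

Let us start with the ring on the board: N3, N7, N4, C2 and C5, five atoms, and every bond that changes in this step lies among them. Three of those atoms come from `C/[N:3]=[N+:7](\C)[N-:4]C`, a chain of three nitrogens. N3 carries a methyl group and is drawn with a double bond to N7. N7 carries a methyl group and the formal positive charge. N4 carries a methyl group and the formal negative charge. The other two atoms come from `C[C:5]#[C:2]C`, where C5 and C2 are joined by a triple bond and each carries a methyl group.

Now we write the product underneath, `C[C:2]1=[C:5](C)[N:3](C)[N:7](C)[N:4]1C`. We read around its ring: N3 to N7, N7 to N4, N4 to C2, C2 to C5, and C5 back to N3. All five ring atoms carry a methyl group, and the drawing has neutral nitrogens throughout. Comparing the two sides of the board, we see that two bonds form, N3-C5 and N4-C2. N3-N7 drops to a single bond, and C5-C2 drops to a double bond.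

That leaves us with some open questions. How high is the barrier? Where along the path does the transition state lie? And do N3-C5 and N4-C2 change together, or one after the other?

We fix our terms, and then we walk the path from the reactant end. Unless something else is named, an energy here is an electronic energy at B3LYP-D3(BJ)/def2-SVP in the gas phase, and a barrier is counted from the complex of the two partners. By bond order is meant the Wiberg bond order in the IAO basis, by charge the IAO charge.

What we want to look at in the molecule are the two distances across the ring, N3-C5 and N4-C2, and the bond order each one carries. 26% into the stretch of the path in which the bonds change, the electronic energy at B3LYP-D3(BJ)/def2-SVP in the gas phase stands at 16.9 kcal/mol above the complex of the two partners; N3-C5 is 2.36 Å long (bond order 0.16), N4-C2 is 2.36 Å long (0.16).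

Next we go to the saddle point and ask where it sits. The transition state comes at 42% of the stretch of the path in which the bonds change, and judged by how far the bond changes have come, the transition state is early. For its height, the calculation gives a barrier of 19.3 kcal/mol in electronic energy above the complex of the two partners at B3LYP-D3(BJ)/def2-SVP in the gas phase. Right beside it we write a barrier of 22.3 kcal/mol in electronic energy above the complex of the two partners at ωB97M-V/def2-TZVP//B3LYP-D3(BJ)/def2-SVP in the gas phase. Which of the two new bonds has come further at this saddle point? N3-C5 and N4-C2 are about equally far along at the transition state.

We move on to the product end of the path and look again at the same two distances across the ring. 99% into the stretch of the path in which the bonds change, the electronic energy at B3LYP-D3(BJ)/def2-SVP in the gas phase stands at 30.5 kcal/mol below the complex of the two partners; N3-C5 is 1.53 Å long (bond order 0.98), N4-C2 is 1.53 Å long (0.98).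

Now we come to the order of events. Where on the path does each new bond reach its midpoint? N3-C5 is half changed at 57% of the stretch of the path in which the bonds change, and N4-C2 is half changed at 57% of that stretch. We finish the board with the path as a whole. Along the path N3-C5 and N4-C2 change together, and the path runs in one stage.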